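Question: what does this step do to its atoms, and what barrier and what margin belong to it?

As drawn in `N#[C:6][CH2:4][NH:3][CH:1]=[O:2]>>N#[C:6][O+:2]=[CH:1][NH:3][CH2-:4]`, a cyano group sits on the methylene carbon C4, and a formyl group sits on the nitrogen N3 next to it. The bonds that change in this step: a carbon-oxygen bond forms and a carbon-carbon bond breaks; the members of its class, steps that start from one molecule, drawn from two public data sets and recomputed here, share this pattern. In the steps of one class the same bonds change and the same ones share an atom; the members have at most 9 non-hydrogen atoms.

The reactant is an open-chain formamide with a cyanomethyl group on its nitrogen, and it carries no formal charge. Its heavy atoms run from O2 through C1, N3 and C4 to the cyano carbon C6, which ends in a triple bond to the unlabelled nitrogen. C1 bears one hydrogen and a double bond to O2. N3 bears one hydrogen and links C1 to C4. C4 bears two hydrogens, and C6 bears none. The carbonyl oxygen O2 is the atom that takes up the cyano carbon, and C4 is the atom that gives it up: the new O2-C6 bond forms on one side of C6, and C4-C6 breaks on the other. In the product the cyano group stands on oxygen. O2 now bears a formal positive charge and bonds to C1 and C6. C4 is now a methylene end with a formal negative charge and N3 as its one heavy neighbour, and two atoms, C1 and N3, stand between the charged centres.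

B3LYP-D3(BJ)/def2-SVP for energies, geometries and harmonic frequencies alike, an ideal gas at 298.15 K and 1 atm; in this class one molecule passes through the saddle point, and barriers count from the minimum at the reactant end of the path. Zero-point energy, thermal enthalpy and entropy all change on the way up; the first two changes, and minus the temperature times the third, make the electronic barrier a free energy of activation. In free energy the barrier of this step reads 86.1 kcal/mol, in electronic energy 87.0 kcal/mol: they differ by the correction, -0.9 kcal/mol. Counted over 44 of the class's steps, the correction has a median of -2.0 kcal/mol; the middle four fifths reach from -2.9 kcal/mol to -1.0 kcal/mol; the step told here lies over that range. With 2.0 kcal/mol taken off, the electronic barrier met the barrier in free energy within 1.0 kcal/mol in at least four of five counted steps; the same serves for a further step of the class. 87.0 kcal/mol less 2.0 kcal/mol leaves 85.0 kcal/mol; computed: 86.1 kcal/mol; the gap, 1.1 kcal/mol, lies outside the margin.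

How often such an estimate holds was counted on some computed cases of the class; for further cases it may hold less often.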